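I start with the drawing. Here is the reaction: `C[C:7]1=[C:8](c2cccnc2)[N:5](C)[C:1](=[O:4])[C:9]1=O>>C[C:7](/[C:8](c1cccnc1)=[N:5]/C)=[C:9]=O.[C-:1]#[O+:4]`.

I read the groups off it. The ring has five atoms: C1, C9, C7, C8 and N5. A methyl group sits on N5. A pyridine ring sits on C8. A second methyl group sits on C7. C1 carries O4 as a carbonyl oxygen, and C9 carries a carbonyl oxygen of its own. C1 and C9 are bonded to each other, so the two carbonyl groups are neighbours. C7 and C8 share the drawn double bond.

Now the right side. C1 and O4 stand alone as carbon monoxide. The other four ring atoms stay in one chain. I fix the bond list. Two bonds break, N5-C1 and C1-C9. Both are bonds to C1. N5-C8 rises to a double bond. C9-C7 rises to a double bond. C7-C8 drops to a single bond. C1-O4 is drawn double on the left and triple on the right.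

As drawn, from left to right, this step is a loss of carbon monoxide from a pyrrole-2,3-dione to an imidoylketene.

What is the sequence of the two breaks? Here I take up a forecaster who saw only the structures. The forecaster reasoned that C1-C9 would be weak between its two carbonyl carbons. It expected help for that break from the ketene forming at C9 and from a push by N5 through C8 and C7. It thought N5-C1 would be the more reluctant bond, with partial double-bond character as an amide. The forecaster concluded that C1-C9 would stretch first, with N5-C1 nearly intact. Then the amide bond should release carbon monoxide as the imine forms. The forecaster judged that both events would be coupled through one transition state with no intermediate between them. It expected one stage. The forecaster reasoned that the loss would be uphill in electronic energy, with a strong amide bond traded for a ketene and a free diatomic. It concluded that the transition state should look like the products and lie late. It thought the methyl groups and the pyridine ring should lower the cost. The forecaster guessed a number for the barrier on top of this.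

Now I turn to the calculation. Unless something else is named, an energy here is an electronic energy at B3LYP-D3(BJ)/def2-SVP in the gas phase, and a barrier is counted from the minimum at the reactant end of the path. Bond orders are Wiberg bond orders in the IAO basis. I hold on to two bonds, N5-C1 and C1-C9. I track their lengths and bond orders.

I stop on the climb and read both bonds to C1. At 26% of the stretch of the path in which the bonds change the electronic energy at B3LYP-D3(BJ)/def2-SVP in the gas phase is 33.1 kcal/mol above the minimum at the reactant end of the path, with N5-C1 at 1.65 Å (bond order 0.80), C1-C9 at 1.91 Å (0.64).

Next I want the top of the path and its position. The transition state comes at 58% of the stretch of the path in which the bonds change. The blind forecast that the transition state would be late holds: judged by how far the bond changes have come, the transition state is late.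

How high is that top? The calculation finds a barrier of 50.4 kcal/mol in electronic energy above the minimum at the reactant end of the path at B3LYP-D3(BJ)/def2-SVP in the gas phase. Next to it stands a barrier of 47.7 kcal/mol in electronic energy above the minimum at the reactant end of the path at ωB97M-V/def2-TZVP//B3LYP-D3(BJ)/def2-SVP in the gas phase. On the height, the blind forecast of 33.0 kcal/mol for the barrier in electronic energy above the minimum at the reactant end of the path at B3LYP-D3(BJ)/def2-SVP in the gas phase lies 17.4 kcal/mol under the calculated value.

Now I settle the two ring bonds. As for the sequence of the breaks, the blind forecast that C1-C9 would change before N5-C1 along the path has the numbers leaning in its favour: they put C1-C9 ahead, though not by enough on every measure for a firm call. I ask about the whole profile next. The forecast that the path would run in one stage holds: along the path the bonds change in one stage.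

I go past the top. C1 is what I watch, with its two bonds to N5 and C9. At 99% of the stretch of the path in which the bonds change the electronic energy at B3LYP-D3(BJ)/def2-SVP in the gas phase is 45.9 kcal/mol above the minimum at the reactant end of the path, with N5-C1 at 2.50 Å (bond order 0.11), C1-C9 at 2.80 Å (0.03). At 99% of that stretch the path is not yet at its end: the energy there lies 4.5 kcal/mol above the minimum at the product end of the path. The calculation arrives at a 41.4 kcal/mol reaction energy in electronic energy between the minima at the two ends of the path at B3LYP-D3(BJ)/def2-SVP in the gas phase. This step's reaction energy is better taken from ωB97M-V/def2-TZVP, which on the same geometries gives +32.3 kcal/mol.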